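`CO[c:1]1o[cH:6][cH:7][cH:3]1.C=CC(=O)[CH:4]=[CH2:5]`

The question is how high the barrier stands for the addition of divinyl ketone to four furans that differ in the group on C1, and which other quantity changes from member to member along with that barrier.

The group that varies sits directly on a reacting atom. In every member the furan carries it on C1, a ring carbon bonded to the ring oxygen, and C1 is one of the two furan carbons that take up a new bond. The other such carbon, C6, stands on the opposite side of that oxygen and bears a hydrogen. Next to C1 sits C3, next to C6 sits C7, and C3 and C7 are bonded to each other. The partner in all four members is `C=CC(=O)[CH:4]=[CH2:5]`, with two vinyl groups on one carbonyl carbon. In the vinyl group that reacts, C5 is the terminal methylene carbon and C4 is the carbon bonded to the carbonyl group. The second vinyl group stays as drawn.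

The methoxy member shows the change in labelled form: `CO[c:1]1o[cH:6][cH:7][cH:3]1.C=CC(=O)[CH:4]=[CH2:5]>>C=CC(=O)[C@H:4]1[C@H:6]2O[C@:1](OC)([CH:3]=[CH:7]2)[CH2:5]1`. Two bonds form, C1-C5 and C6-C4, and at the transition state the reacting atoms C1, C3, C7, C6, C4 and C5 form a ring of six atoms. C3-C7 rises to a double bond. C1-C3 drops to a single bond, C7-C6 drops to a single bond, and C5-C4 drops to a single bond. In the product `C=CC(=O)[C@@H:4]1[CH2:5][C@@:1]2(OC)[CH:3]=[CH:7][C@@H:6]1O2` the ring oxygen bridges C1 and C6, and the group stays on C1.

As drawn, the members fall into two pairs. In `CO[c:1]1[cH:3][cH:7][cH:6]o1`, the methoxy member, and `CS[c:1]1[cH:3][cH:7][cH:6]o1`, the methylthio member, C1 is bonded to a divalent atom, oxygen or sulfur, which carries a methyl group. In `Br[c:1]1[cH:3][cH:7][cH:6]o1`, the bromo member, and `Cl[c:1]1[cH:3][cH:7][cH:6]o1`, the chloro member, C1 carries a single halogen atom.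

From the structures one would expect the barrier to depend on how well the group raises the highest occupied orbital of the furan. The forecaster reasoned that the methoxy group would be the strongest donor through its lone pair and would give the lowest barrier. The methylthio group was expected to donate less well through its sulfur lone pair, yet it should still activate the furan beyond a halogen and come second. The forecaster judged that both halogens would deactivate the furan through their inductive pull. The forecaster expected that chlorine would pull harder than bromine, and that the bromo furan would react with a slightly lower barrier than the chloro furan.

For all the energies that now enter, barriers are counted from the separated molecules; unless something else is named they are given in electronic energy, in the gas phase, at ωB97M-V/def2-TZVP//B3LYP-D3(BJ)/def2-SVP. Each member's transition state is the exo one; the endo paths are not compared here. The blind forecast that the barriers would rise in the order the methoxy member, the methylthio member, the bromo member and the chloro member holds as far as the calculation tells them apart: in rising order of the barrier in electronic energy above the separated molecules at ωB97M-V/def2-TZVP//B3LYP-D3(BJ)/def2-SVP in the gas phase: the methoxy member, 15.6 kcal/mol; the methylthio member, 17.0 kcal/mol, and the bromo member, 17.3 kcal/mol, and the chloro member, 17.3 kcal/mol, about the same. Across the four members the calculation spans a range of 1.7 kcal/mol between the lowest and the highest value of the barrier in electronic energy above the separated molecules at ωB97M-V/def2-TZVP//B3LYP-D3(BJ)/def2-SVP in the gas phase in the series.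

Which other quantity changes from member to member? The first candidate is the reaction energy, the balance between the separated molecules and the bridged product. In rising order of the reaction energy in electronic energy between the separate, relaxed molecules of the two sides at ωB97M-V/def2-TZVP//B3LYP-D3(BJ)/def2-SVP in the gas phase: the methoxy member, -18.0 kcal/mol, and the bromo member, -17.6 kcal/mol, and the chloro member, -17.6 kcal/mol, about the same; the methylthio member, -15.6 kcal/mol.

The second candidate is the geometry of the saddle point, taken one new bond at a time. For C1-C5 the optimised structures have C1-C5 measuring 1.96 Å at the transition state of the methoxy member and C1-C5 measuring 1.94 Å at the transition state of the methylthio member. The halogen pair has C1-C5 measuring 1.96 Å at the transition state of the bromo member and C1-C5 measuring 1.96 Å at the transition state of the chloro member. Now the bond at the oxygen-bearing carbon C6, the one that joins it to C4. In rising order of the length of C6-C4 at the transition state: the methoxy member, 2.31 Å, and the methylthio member, 2.32 Å, about the same; the bromo member, 2.38 Å, and the chloro member, 2.38 Å, about the same.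

Distances say where the atoms stand, and bond orders say how far the bonding has come. For these and for the charges, the bond orders are of Wiberg's kind, in the IAO basis and the charges are IAO charges, at B3LYP-D3(BJ)/def2-SVP. Averaged over both new bonds, the picture for the pair with oxygen or sulfur on C1 is this: the two forming bonds have made 44% of their change in bond order on average at the transition state of the methoxy member, and the two forming bonds have made 45% of their change in bond order on average at the transition state of the methylthio member. In the halogen pair, the two forming bonds have made 43% of their change in bond order on average at the transition state of the bromo member, and the two forming bonds have made 43% of their change in bond order on average at the transition state of the chloro member. Placed on the path as a whole, the transition state is central in all four members.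

Within each member the two new bonds can also be set against each other. In the first pair, at the transition state of the methoxy member, C6-C4 is less advanced than C1-C5, and at the transition state of the methylthio member, C6-C4 is less advanced than C1-C5. In the second pair, C1-C5 is further along than C6-C4 at the transition state of the bromo member, and at the transition state of the chloro member, C1-C5 is further along than C6-C4.

The next quantity is charge, beginning with the carbon that bears the varied group. In rising order of the charge on C1 at the transition state: the methylthio member, 0.09 e; the bromo member, 0.12 e; the chloro member, 0.17 e; the methoxy member, 0.39 e. Its partner across the new bond is the methylene carbon. In rising order of the charge on C5 at the transition state: the methoxy member, -0.28 e; the bromo member, -0.25 e, and the chloro member, -0.25 e, and the methylthio member, -0.25 e, about the same. At the two ends of the other new bond, the calculation finds C6 with a charge of 0.06 e at the transition state of the methoxy member and C4 with a charge of -0.21 e. The same two atoms appear as C6 with a charge of 0.07 e at the transition state of the bromo member and C4 with a charge of -0.22 e.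

How evenly do the two new bonds change? The calculation assigns a synchronicity of 0.77 at the transition state of the methoxy member and a synchronicity of 0.75 at the transition state of the methylthio member. For the halogen pair it assigns a synchronicity of 0.73 at the transition state of the bromo member and a synchronicity of 0.73 at the transition state of the chloro member.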